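In `CCOC(=O)[c:2]1[n:4][n:5][cH:8][n:11][n:1]1.[CH:3]#[CH:9]>>CCOC(=O)[C@@:2]12[N:4]=[N:5][C@@H:8]([N:11]=[N:1]1)[CH:9]=[CH:3]2`, which bonds have to be made and broken, and are C2-C3 and C8-C9 the ones to make?

The step drawn here, read from left to right, is a Diels-Alder reaction of an azine with an alkyne. Yes: two bonds form, C2-C3 and C8-C9. No atom leaves its partner; what the left side gives up is multiple bonding. That side holds two molecules. One is a six-membered ring of four nitrogen atoms and two carbon atoms, drawn with alternating double bonds, with the two carbon atoms opposite each other. In it, C2 carries the ethyl ester group and C8 carries a hydrogen; C2 has N1 and N4 as ring neighbours, and C8 has N5 and N11. The other molecule is the alkyne, with a hydrogen on each of C3 and C9. The right side is one molecule, in which C2 and C8 are linked by three bridges of two atoms each: N4 and N5, N1 and N11, C3 and C9. C2-N1, C2-N4, N5-C8 and N11-C8 each drop to a single bond, while N1-N11 and N4-N5 each rise to a double bond. C3-C9, a triple bond in the alkyne, is a double bond in the product. C2 has four neighbours there: N1, N4, C3 and the carbonyl carbon of the ester group. C8 has N5, N11, C9 and its hydrogen.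

Reaction energies are differences between the separate, relaxed molecules of the two sides; the two levels differ in how the energy is computed, not in the structures: the geometries are those of B3LYP-D3(BJ)/def2-SVP; electronic energies in the gas phase are used throughout. For this step the calculation gives a reaction energy of -43.3 kcal/mol at M06-2X/def2-TZVP and of -45.5 kcal/mol at ωB97M-V/def2-TZVP, a shift of -2.2 kcal/mol. Among the 182 steps counted for this class, the shift has its median at -3.1 kcal/mol; -4.0 kcal/mol to -2.2 kcal/mol holds eight of ten; this step is among those counted and lies at the upper end of that span. Given a further step of the class, the class's rule gives that step's reaction energy at ωB97M-V/def2-TZVP as the one at M06-2X/def2-TZVP less 3.1 kcal/mol, with a margin of 0.9 kcal/mol (how far that span reaches from its median); such a margin covers the move from one level to the other and says nothing of the error left at the second. Worked on this step, -43.3 kcal/mol less 3.1 kcal/mol makes -46.4 kcal/mol; at ωB97M-V/def2-TZVP the calculation gives -45.5 kcal/mol, a gap of 0.9 kcal/mol, inside the margin; the rule aside, 2.2 kcal/mol separates the value at M06-2X/def2-TZVP from the value at ωB97M-V/def2-TZVP.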